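I start from the structures: `CC(C)(C)S[C@@:1]1([F:6])C=CC([N+](=O)[O-])=C[N-]1>>CC(C)(C)S[c:1]1ccc([N+](=O)[O-])cn1.[F-:6]`.

The forecaster thought first of the ring, which should become aromatic once the fluoride left. I read the left side before going further. C1 carries F6 and the sulfur of the tert-butylthio group. C1 is also joined to the ring nitrogen, which bears the formal negative charge. The ring holds six atoms, and a nitro group stands on it. On the right, the ring is aromatic as drawn, the sulfur group stays on C1, and fluoride stands alone. One bond changes: C1-F6 breaks. The step drawn here, read from left to right, is an elimination step of a nucleophilic aromatic substitution (the halide leaves the sigma complex).

Now I follow the forecaster's reasoning step by step. The forecaster reasoned that the ring nitrogen would push its excess charge back into the ring as the bond to F6 stretched. It reasoned that the nitro group would let its share of the charge flow back too. The forecaster expected the gain from the ring to arrive as soon as C1 began to flatten. The forecaster concluded that the transition state would be early. It expected the bond to F6 to lengthen without the fluoride yet being free. The forecaster argued that fluorine would hold its bond and its charge tightly. That hold should keep the barrier from vanishing.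

I take one question at a time, and the saddle point comes first. The optimised structure has a single imaginary frequency of 356i cm-1. So I have a transition state to read. Next, the breaking bond. The path starts with C1-F6 measuring 1.44 Å at the reactant end of the path, and the calculation then has C1-F6 measuring 1.77 Å at the transition state. The forecast of 1.80 Å for C1-F6 came out 0.03 Å too long, which counts as a hit.

How high is the climb? I fix the convention before I answer. Unless the sentence names something else, read every energy as electronic energy at M06-2X/def2-TZVP on geometries from B3LYP-D3(BJ)/ma-def2-SVP (with p functions on hydrogen) in a conductor-like polarizable continuum model of dimethyl sulfoxide and every barrier as measured from the reactant at its lowest located minimum; the geometries were optimised in that medium too. The calculation gives a 7.2 kcal/mol barrier at M06-2X/def2-TZVP//B3LYP-D3(BJ)/ma-def2-SVP (with p functions on hydrogen) in a conductor-like polarizable continuum model of dimethyl sulfoxide, in electronic energy, above the reactant at its lowest located minimum. The blind forecast of 7.0 kcal/mol for the barrier in electronic energy above the reactant at its lowest located minimum at M06-2X/def2-TZVP//B3LYP-D3(BJ)/ma-def2-SVP (with p functions on hydrogen) in a conductor-like polarizable continuum model of dimethyl sulfoxide came out 0.2 kcal/mol too low, which counts as a hit. The step as a whole comes to a -0.7 kcal/mol reaction energy at M06-2X/def2-TZVP//B3LYP-D3(BJ)/ma-def2-SVP (with p functions on hydrogen) in a conductor-like polarizable continuum model of dimethyl sulfoxide, in electronic energy, between the separate, relaxed molecules of the two sides.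

One question remains: what does the transition state look like? I need two more quantities for that. By bond order is meant the Wiberg bond order in the IAO basis, by charge the IAO charge, at B3LYP-D3(BJ)/ma-def2-SVP (with p functions on hydrogen). At the departing atom the path shows a charge of -0.39 e on F6 at the reactant end of the path, then a charge of -0.63 e on F6 at the transition state. At the ring carbon it shows a charge of 0.30 e on C1 at the reactant end of the path, then a charge of 0.21 e on C1 at the transition state. The bond itself comes to a C1-F6 bond order of 0.40. C1-F6 stands at 47% of its change in bond order. The blind forecast that the transition state would be early does not hold: the transition state is central.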